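`C[C:9]1=[C:2](O)[C:3](=[O:4])[O:5]C1`

Question: what does exchanging the methyl group on C9 for a hydroxy group do to the barrier of the ring contraction of a hydroxybutenolide to an oxiranyl ketene, and what do the two transition states look like?

Read the structures as drawn. The methyl member starts from `C[C:9]1=[C:2](O)[C:3](=[O:4])[O:5]C1` and the hydroxy member from `O[C:2]1=[C:9](O)C[O:5][C:3]1=[O:4]`. Both are five-membered lactones with a hydroxy group on C2 and a carbonyl group at C3. The varied group sits directly on C9, an atom that takes up a bond. In `C[C:9]1=[C:2](O)[C:3](=[O:4])[O:5]C1>>C[C:9]1([C:2](O)=[C:3]=[O:4])C[O:5]1` the bond C9-O5 forms and C3-O5 breaks, which leaves an oxirane next to a ketene. The reacting atoms C9, C2, C3 and O5 make up a ring of four atoms at the transition state.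

The forecaster reasoned that C9 gives up its share of the alkene electrons while its bond to oxygen is still incomplete, and that it should therefore become electron deficient. A lone pair on a hydroxy oxygen was expected to feed that centre directly, whereas a methyl group would offer only weak donation. The forecaster thought that the hydroxy group would also stabilise its own reactant by conjugation, which should cancel part of the gain. It therefore expected the hydroxy member to have the lower barrier by a clear but limited margin.

A note on conventions: unless something else is named, an energy here is an electronic energy at ωB97M-V/def2-TZVP on geometries from B3LYP-D3(BJ)/def2-SVP in the gas phase, and a barrier is counted from the minimum at the reactant end of the path. On the direction of the effect, the blind forecast that the hydroxy member would have the lower barrier holds: the barrier in electronic energy above the minimum at the reactant end of the path at ωB97M-V/def2-TZVP//B3LYP-D3(BJ)/def2-SVP in the gas phase for the hydroxy member, 75.8 kcal/mol, is lower than that for the methyl member, 88.0 kcal/mol. The barrier in electronic energy above the minimum at the reactant end of the path at ωB97M-V/def2-TZVP//B3LYP-D3(BJ)/def2-SVP in the gas phase of the hydroxy member lies 12.2 kcal/mol below that of the methyl member. As to its size, the blind forecast of 4.0 kcal/mol for the gap by which the hydroxy member would lie below the other, both barriers taken in electronic energy above the minimum at the reactant end of the path at ωB97M-V/def2-TZVP//B3LYP-D3(BJ)/def2-SVP in the gas phase, came out 8.2 kcal/mol too small.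

Now the transition states. The group stands on C9. The bond to ask about at once is C9-O5, and the calculation finds that C9-O5 at the transition state of the hydroxy member, 1.82 Å, is shorter than that bond at the transition state of the methyl member, 1.86 Å. Within the hydroxy member, C9-O5 at the transition state of the hydroxy member, 1.82 Å, is shorter than C3-O5, 2.07 Å. For what follows, charges are IAO charges and bond orders are Wiberg bond orders in the IAO basis, at B3LYP-D3(BJ)/def2-SVP. In that same member C3-O5 is further along than C9-O5 at the transition state of the hydroxy member. On the substituted carbon itself, the charge on C9 at the transition state of the methyl member, 0.21 e, is more negative than that at the transition state of the hydroxy member, 0.37 e. Away from C9, the two members are about the same in the C3-O5 distance, the charge on C3 and the charge on O5, all at the transition state. Along the path, the transition state is late in both members. At the product end, the reaction energy in electronic energy between the minima at the two ends of the path at ωB97M-V/def2-TZVP//B3LYP-D3(BJ)/def2-SVP in the gas phase for the hydroxy member, 57.4 kcal/mol, is lower than that for the methyl member, 61.5 kcal/mol.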